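Here is the problem as it is set. An imine and a methyl-substituted cyclopropanol combine to one open-chain amino enol: `[H]/[N:2]=[CH:4]/C.O[C:9]1([CH3:5])C[CH2:3]1>>C[CH:4]([NH2:2])[CH2:3]C[C:9](O)=[CH2:5]`. How high is the barrier, and how long are the four forming and breaking bonds C3-C4, H5-N2, C9-C3 and C5-H5 at the saddle point? The RGD1 data set gives the saddle point and the energies: electronic energies at B3LYP-D3/TZVP in the gas phase, each side as the set optimised it, each molecule on its own. Ours, on the set's geometries, are the bond orders (Wiberg, IAO basis) and the IAO charges, at B3LYP-D3(BJ)/def2-SVP. The set assigned the saddle point to this reaction with a trained classifier, and it reports no path followed from it at a DFT level.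

The solution begins with the drawn structures. In the reactant `[CH3:5][C:9]1(O)C[CH2:3]1`, C9 carries the hydroxyl group and the methyl carbon C5, and it sits in a three-membered ring beside C3. In the imine `[H]/[N:2]=[CH:4]/C`, N2 and C4 share a double bond. In the product `[CH2:5]=[C:9](O)C[CH2:3][CH:4](C)[NH2:2]`, the three-membered ring is gone. C3-C4 forms and H5-N2 forms. C9-C3 breaks and C5-H5 breaks. C9-C5 rises to a double bond, and C4-N2 drops to a single bond. At the transition state the reacting atoms form a ring of six.

What would one say about the barrier from the structures alone? The forecaster reasoned that a carbon-carbon single bond should be a poor stand-in for a double bond in a hydrogen-shifting addition of this kind. It thought that the plain alkyl imine would offer C4 no help as an electrophile. The forecaster argued that ring opening and the hydroxyl group on C9 should give back part of the cost. For the geometry, the forecaster expected C9-C3 to be stretched well beyond its ring length, since it thought that this cleavage would polarise C9 and C3. It pictured H5 as shared between C5 and N2.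

For the height of the climb, the calculation finds a barrier above the separate reactants that comes to 53.2 kcal/mol. On that energy: the blind forecast of 50.0 kcal/mol for the barrier was 3.2 kcal/mol too low. The two sides are separated by a reaction energy of -29.0 kcal/mol. The way back has a reverse barrier above the product that comes to 82.3 kcal/mol.

Next come the four distances. The optimised saddle point has lengths of 2.26 Å for C3-C4 and 1.41 Å for H5-N2 and 2.17 Å for C9-C3 and 1.28 Å for C5-H5 at the transition state. For the ring bond, the forecast of 2.10 Å for C9-C3 was 0.07 Å too short, which counts as a hit. The forecast of 1.45 Å for H5-N2 was 0.04 Å too long, which counts as a hit. How far has each bond changed there? In terms of bond order, C9-C3 has made 67% of its change in bond order, and H5-N2 has made 39% of its change in bond order. At the transition state, C9-C3 is further along than C3-C4.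

In short: a barrier of 53.2 kcal/mol above the separate reactants at B3LYP-D3/TZVP; C3-C4 at 2.26 Å and H5-N2 at 1.41 Å and C9-C3 at 2.17 Å and C5-H5 at 1.28 Å at the transition state. A second calculation, at the more reliable ωB97M-V/def2-TZVP//B3LYP-D3(BJ)/def2-SVP and with each molecule at its lowest located minimum, gives this step a forward barrier of 60.3 kcal/mol.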